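Let's start at the reactant end of the path, with the two molecules just as they are drawn: `C=CC[N:2]=[N+:5]=[N-:7].COC(=O)OC[C:6]#[CH:4]>>C=CC[n:2]1[n:5][n:7][c:6](COC(=O)OC)[cH:4]1`. As drawn, from left to right, this step is a 1,3-dipolar cycloaddition of an azide to an alkyne.

Take the azide on the left of the arrow. You have a chain of three nitrogen atoms: N2 carries the allyl group, N5 in the middle bears the formal positive charge, and N7 at the end bears the formal negative charge. Now take its partner. The alkyne has C4 at its terminal position, with a hydrogen on it, and C6 as the inner carbon, with a methylene group that leads through an oxygen to the methyl carbonate. Compare this with the right side of the arrow and you can read off which atoms become joined. Two bonds form, N2-C4 and N7-C6. The product as drawn holds a five-membered ring, with the allyl group on one nitrogen and the carbonate side chain on a ring carbon. Keep your eye as well on N5-N7, drawn double on the left, and C4-C6, drawn triple on the left.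

You need two conventions for what comes next. Bond orders are Wiberg bond orders in the IAO basis and charges are IAO charges. Also, unless something else is named, an energy here is an electronic energy at B3LYP-D3(BJ)/def2-SVP in the gas phase, and a barrier is counted from the complex of the two partners.

Now you can walk the path. Look at the pair N2 and C4 and at the pair N7 and C6: 4% of the way along the stretch of the path in which the bonds change the electronic energy at B3LYP-D3(BJ)/def2-SVP in the gas phase lies 12.4 kcal/mol above the complex of the two partners; N2-C4 measures 2.42 Å (bond order 0.09), N7-C6 measures 2.54 Å (0.07).

Where does the transition state lie? The transition state lies at 30% of the stretch of the path in which the bonds change. The climb to it comes out as a barrier in electronic energy above the complex of the two partners at B3LYP-D3(BJ)/def2-SVP in the gas phase that comes to 17.8 kcal/mol. Right beside that, the calculation places a barrier in electronic energy above the complex of the two partners at ωB97M-V/def2-TZVP//B3LYP-D3(BJ)/def2-SVP in the gas phase that comes to 21.4 kcal/mol. And how far have the bonds come there? Judged by how far the bond changes have come at the transition state, 22% on average (under 40% early, over 60% late), the transition state is early; the per cent of the stretch says where it lies on the way, which is another measure.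

Do N2-C4 and N7-C6 change one after the other, or side by side? Along the path N2-C4 and N7-C6 change together. At which point of the stretch does each of them reach the middle of its change? N2-C4 is half changed at 53% of the stretch of the path in which the bonds change, and N7-C6 is half changed at 57% of that stretch. The path runs in one stage.

Stay with N2, C4, N7 and C6 and look at them again: 97% of the way along the stretch of the path in which the bonds change the electronic energy at B3LYP-D3(BJ)/def2-SVP in the gas phase lies 53.0 kcal/mol below the complex of the two partners; N2-C4 measures 1.43 Å (bond order 1.18), N7-C6 measures 1.43 Å (1.23).

From the point at 97% of that stretch the energy has 18.1 kcal/mol yet to fall to the minimum at the product end of the path. The calculation gives a -71.1 kcal/mol reaction energy in electronic energy between the minima at the two ends of the path at B3LYP-D3(BJ)/def2-SVP in the gas phase.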